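The bonds to make and break stand in the reaction as drawn, `COC(=O)[N-:6][N+:5](C)=[CH2:3].CC(=O)[C:9]#[CH:2]>>COC(=O)[N:6]1[N:5](C)[CH2:3][C:9](C(C)=O)=[CH:2]1`: C3-C9 and N6-C2 form, and no drawn bond breaks outright.

As drawn, from left to right, this step is a 1,3-dipolar cycloaddition of an azomethine imine to an alkyne.

Which molecules stand on the left? One is the azomethine imine `[CH2:3]=[N+:5](C)[N-:6]C(=O)OC`. Its methylene end, C3, is double-bonded to N5, which carries a methyl group and a formal positive charge. N5 is bonded to N6, which carries a methoxycarbonyl group and a formal negative charge. The other is the alkyne `[CH:2]#[C:9]C(C)=O`, whose terminal carbon C2 bears a hydrogen and whose inner carbon C9 bears an acetyl group.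

Which end meets which? The new bond C3-C9 joins the methylene end to the carbon with the acetyl group. The new bond N6-C2 joins the nitrogen with the methoxycarbonyl group to the terminal carbon of the alkyne.

What stands on the right? The product `COC(=O)[N:6]1[CH:2]=[C:9](C(C)=O)[CH2:3][N:5]1C` is a single molecule, and its ring has five atoms: N6, N5, C3, C9 and C2.

What becomes of the multiple bonds and the formal charges? C3-N5 drops to a single bond. C9-C2, triple in the alkyne, is a double bond in the product. N5 and N6 carry no formal charge on the right.

Each reaction energy is the difference between the separate, relaxed molecules of the two sides: what the product side has, less what the reactant side has; geometries, harmonic frequencies and energies are all computed at B3LYP-D3(BJ)/def2-SVP in the gas phase; throughout this class two molecules become one. A correction of +4.6 kcal/mol leads from this step's reaction energy of -76.6 kcal/mol in electronic energy to -72.0 kcal/mol with zero-point energy. Every vibration keeps some energy even at absolute zero, its zero-point energy; where two molecules join, part of their translation and rotation turns into new vibrations, which add to the product side's zero-point energy. Over 22,029 computed steps of every class in which two molecules become one (up to 28 non-hydrogen atoms), the corrections centre on a median of +4.5 kcal/mol, with four in five between +3.4 kcal/mol and +5.6 kcal/mol; where no class is known, add 4.5 kcal/mol to the electronic reaction energy and keep a margin of 1.1 kcal/mol. That margin comes from the classes counted, most of them cycloadditions, and holds less often outside them. Counting this class alone, 137 steps give a median correction of +4.4 kcal/mol, four in five between +4.0 kcal/mol and +4.7 kcal/mol; the step told here stands inside that range. With the class known, add 4.4 kcal/mol to a further step's electronic reaction energy to get the one with zero-point energy, with a margin of 0.4 kcal/mol (how far that range reaches from its median); what the margin covers is the correction's spread, not the error of a reaction energy. Here the rule by the count of molecules yields -72.1 kcal/mol and the calculation -72.0 kcal/mol: a gap of 0.1 kcal/mol, inside that rule's margin of 1.1 kcal/mol. Worked with the class's median, -76.6 kcal/mol plus 4.4 kcal/mol comes to -72.2 kcal/mol, 0.2 kcal/mol from the computed -72.0 kcal/mol, inside the class's margin of 0.4 kcal/mol; the nearer estimate is the coarser one.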